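I start with the drawing. The step as drawn: `C[C:4]([C-:7](C#N)[N+:1](c1cccc(C#N)c1)=[CH2:9])=[O:5]>>C[C:4]1=[C:7](C#N)[N:1](c2cccc(C#N)c2)[CH2:9][O:5]1`. I take the left side atom by atom. C9 is a methylene end, tied to N1 by a double bond. N1 carries the formal plus charge. N1 also bears a benzene ring, and that ring has a cyano group in the meta position. C7 is bonded to N1 and carries the formal minus charge. C7 has a cyano group of its own. So there are two cyano groups, one on C7 and one on the ring. C4 is bonded to C7, and C4 holds a methyl group and the double-bonded oxygen O5. So the group on C7 is an acetyl group.

As drawn, from left to right, this step is a ring closure of an acyl azomethine ylide to a 4-oxazoline.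

Now the right side. C9 and O5 are joined there: C9-O5 forms. The ring on the right has five atoms. I go round it once: O5, C4, C7, N1, C9. O5 now has two neighbours, C4 and C9. C9 now has N1 and O5 as neighbours. C4 keeps its methyl group, and C7 keeps its cyano group. The aryl ring stays on N1. I check the other drawn changes. N1-C9 drops to a single bond. C4-O5 drops to a single bond. C7-C4 rises to a double bond. The right side carries no formal charges.

Now to the calculation. Unless something else is named, an energy here is an electronic energy at B3LYP-D3(BJ)/def2-SVP in the gas phase and a barrier is counted from the minimum at the reactant end of the path. By bond order is meant the Wiberg bond order in the IAO basis, by charge the IAO charge. I keep my eye on C9-O5 along the path. Once 3% of the stretch of the path in which the bonds change lies behind, the electronic energy at B3LYP-D3(BJ)/def2-SVP in the gas phase has come to 4.2 kcal/mol above the minimum at the reactant end of the path; C9-O5 measures 2.48 Å (bond order 0.15).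

Where does the transition state lie? The transition state is reached at 41% of the stretch of the path in which the bonds change. How high is the barrier? The calculation has a barrier of 5.4 kcal/mol above the minimum at the reactant end of the path, in electronic energy at B3LYP-D3(BJ)/def2-SVP in the gas phase. Beside that stands a barrier of 4.2 kcal/mol above the minimum at the reactant end of the path, in electronic energy at ωB97M-V/def2-TZVP//B3LYP-D3(BJ)/def2-SVP in the gas phase. How far has the bond change come at the transition state? Judged by how far the bond change has come at the transition state, 28% (under 40% early, over 60% late), the transition state is early; the per cent of the stretch says where it lies on the way, which is another measure. The path runs in one stage.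

At which point has C9-O5 made half of its change? C9-O5 has made half of its change by 56% of the stretch of the path in which the bonds change. I go on along the path and stay with C9-O5. Once 73% of the stretch of the path in which the bonds change lies behind, the electronic energy at B3LYP-D3(BJ)/def2-SVP in the gas phase has come to 2.5 kcal/mol below the minimum at the reactant end of the path; C9-O5 measures 1.65 Å (bond order 0.75). From the point at 73% of that stretch the energy has 8.1 kcal/mol yet to fall to the minimum at the product end of the path. The step has a -10.6 kcal/mol reaction energy between the minima at the two ends of the path, in electronic energy at B3LYP-D3(BJ)/def2-SVP in the gas phase.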